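Two bonds form in `FC(F)(F)c1ccc([C:1]#[N+:4][CH2-:9])cc1.C[C:5](C(F)(F)F)=[O:3]>>C[C@:5]1(C(F)(F)F)[C:1](c2ccc(C(F)(F)F)cc2)=[N:4][CH2:9][O:3]1`: C1-C5 and C9-O3. As drawn, no bond breaks outright. C5-O3 drops to a single bond, and C1-N4 drops from a triple to a double bond. The step drawn here, read from left to right, is a 1,3-dipolar cycloaddition of a nitrile ylide to a carbonyl group. Partner A is `[CH2-:9][N+:4]#[C:1]c1ccc(C(F)(F)F)cc1`, which bears C1, N4 and C9, and partner B is `C[C:5](=[O:3])C(F)(F)F`, which bears O3 and C5.

I look at what sits on the reacting atoms. C1 carries a benzene ring, and that ring has a trifluoromethyl group para to C1. N4 holds the formal positive charge in partner A. C9 is a methylene end with the formal negative charge. In partner B, C5 carries a methyl group and a trifluoromethyl group, and O3 is the carbonyl oxygen. Each partner reaches the other through two ends: C1 goes to C5, C9 goes to O3. A ring closes. The product holds a five-membered ring.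

I have questions now, and I take them in turn. Do both new bonds grow at one pace? Which of them has come further at the saddle point? Which partner gives up charge? How high is the climb, and where does the step end?

I go to the saddle point. The optimised structure has a single imaginary frequency of 210i cm-1. Its geometry gives 2.18 Å for C1-C5 and 2.36 Å for C9-O3 at the transition state. I set those beside the closed ring, with C1-C5 at 1.55 Å at the product end of the path and C9-O3 at 1.42 Å.

Lengths are one measure, and I want a second one. I turn to bond orders and charges: charges are IAO charges and bond orders are Wiberg bond orders in the IAO basis, at B3LYP-D3(BJ)/def2-SVP. The saddle point shows a bond order of 0.34 for C1-C5 at the transition state and a bond order of 0.17 for C9-O3. The carbonyl bond stands at a bond order of 1.59 for C5-O3. C1-C5 has covered 30% of the way to its product bond order, and C9-O3 has covered 15% of the way to its product bond order. C1-C5 is further along than C9-O3 at the transition state. The two forming bonds have made 23% of their change in bond order on average at the transition state. This is an early transition state.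

Now the motion through the saddle point. Which bond does the imaginary mode stretch? Of the stretching of the two forming bonds in the imaginary mode, C9-O3 makes up 70%.

Next, the charge question. Partner A has given up 0.30 e of charge at the transition state, and partner B has taken up 0.30 e of charge at the transition state. I check the two atoms of the bond with the longer reach to go. That is a question of atoms, so I read them one by one. O3 carries a charge of -0.40 e on O3 at the reactant end of the path, then a charge of -0.48 e on O3 at the transition state. C9 carries a charge of -0.22 e on C9 at the reactant end of the path, then a charge of -0.11 e on C9 at the transition state.

That leaves the energy. What follows is electronic energy at ωB97M-V/def2-TZVP on geometries from B3LYP-D3(BJ)/def2-SVP in the gas phase, with each barrier counted from the complex of the two partners, wherever nothing else is named. The calculation gives a 2.3 kcal/mol barrier above the complex of the two partners, in electronic energy at ωB97M-V/def2-TZVP//B3LYP-D3(BJ)/def2-SVP in the gas phase. Where does the step end? The path closes with a -57.1 kcal/mol reaction energy between the minima at the two ends of the path, in electronic energy at ωB97M-V/def2-TZVP//B3LYP-D3(BJ)/def2-SVP in the gas phase.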